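What could the forecaster see, and what lay hidden from it? It saw the structures and the bonds that change; it saw no energy, no length and no charge. The drawn reaction is the whole starting point: `CC(C)[B:8](C(C)C)[CH2:9][C:5](C)=[O:3]>>CC(C)[B:8](C(C)C)[O:3][C:5](C)=[CH2:9]`. As drawn, from left to right, this step is a 1,3-shift of boron from carbon to oxygen in an alpha-boryl ketone.

What can be read from that drawing alone? On the left, B8 carries two isopropyl groups and is bonded to the methylene carbon C9. C9 is joined to C5, which bears a methyl group and the carbonyl oxygen O3. On the right, B8 is bonded to O3 and a double bond joins C5 and C9. B8-O3 forms and B8-C9 breaks, while C5-O3 drops to a single bond and C9-C5 rises to a double bond.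

How far can reasoning go from there? The forecaster reasoned that a boron-oxygen bond should be far stronger than a boron-carbon bond because oxygen donates its lone pair into the empty boron orbital. It expected a clearly exothermic step, and it concluded that the saddle point should sit early. The forecaster thought the two isopropyl groups would leave the empty orbital on B8 available to O3. It expected a low barrier on that account. The forecaster pictured B8-C9 only modestly stretched at the saddle point, and it pictured B8-O3 still long.

What has to be settled before any energy can be trusted is its convention. What follows is electronic energy at ωB97X-D/def2-SVP on geometries from B3LYP-D3(BJ)/def2-SVP in the gas phase wherever nothing else is named, with each barrier counted from the reactant at its lowest located minimum.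

How much separates the two ends of the step? The calculation arrives at a reaction energy in electronic energy between the separate, relaxed molecules of the two sides at ωB97X-D/def2-SVP//B3LYP-D3(BJ)/def2-SVP in the gas phase that comes to -15.2 kcal/mol. And how high is the pass on the way there? The climb comes out as a 9.0 kcal/mol barrier in electronic energy above the reactant at its lowest located minimum at ωB97X-D/def2-SVP//B3LYP-D3(BJ)/def2-SVP in the gas phase. The blind forecast of 12.0 kcal/mol for the barrier in electronic energy above the reactant at its lowest located minimum at ωB97X-D/def2-SVP//B3LYP-D3(BJ)/def2-SVP in the gas phase came out 3.0 kcal/mol too high.

Is that pass a genuine saddle point? The optimised structure has a single imaginary frequency of 395i cm-1. Which bond carries the motion across it? Of the stretching of the two forming and breaking bonds in the imaginary mode, B8-C9 makes up 85%.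

The forming bond needs a fixed end to be judged against, and the product supplies one, with B8-O3 measuring 1.37 Å at the product end of the path. Back at the saddle point, the geometry has B8-O3 measuring 1.56 Å at the transition state. The forecast of 1.90 Å for B8-O3 came out 0.34 Å too long.

The breaking bond has its own fixed end in the reactant, with B8-C9 measuring 1.60 Å at the reactant end of the path. The computed saddle point shows B8-C9 measuring 1.90 Å at the transition state. The forecast of 1.85 Å for B8-C9 came out 0.05 Å too short, which counts as a hit.

Distances are one measure, and the next questions need a scale of bonding and of charge. Bond orders are Wiberg bond orders in the IAO basis and charges are IAO charges, at B3LYP-D3(BJ)/def2-SVP.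

What do the bonds look like at the pass? The structure there has a bond order of 0.74 for B8-O3 at the transition state and a bond order of 0.55 for B8-C9. The carbon-carbon and carbon-oxygen bonds stand at a bond order of 1.34 for C9-C5 and a bond order of 1.33 for C5-O3.

What of the charges on the two atoms that meet? For boron, the pair is a charge of 0.36 e on B8 at the reactant end of the path beside a charge of 0.30 e on B8 at the transition state. For oxygen, the pair is a charge of -0.42 e on O3 at the reactant end of the path beside a charge of -0.36 e on O3 at the transition state.

How far has each bond come along its own road? B8-O3 has made 60% of its change in bond order, and B8-C9 has made 43% of its change in bond order. At the transition state, B8-C9 is less advanced than B8-O3. The saddle point has a synchronicity of 0.84 at the transition state. On average the two forming and breaking bonds stand at 52% of their change in bond order at the transition state.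

On the position of the saddle point along the path: the blind forecast that the transition state would be early does not hold: the saddle point is central.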